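Two bonds have to be made in `O=C(C(F)(F)F)[C:3]#[N+:4][S-:9].CCN(C)[C:1]#[N:2]>>CCN(C)[c:1]1[s:9][n:4][c:3](C(=O)C(F)(F)F)[n:2]1`, C3-N2 and S9-C1. Nothing has to be cut outright: C3 stays bonded to N4 and C1 to N2, though both pairs start out triple-bonded and end up inside the ring. The step drawn here, read from left to right, is a 1,3-dipolar cycloaddition of a nitrile sulfide to a nitrile. Partner A is `O=C([C:3]#[N+:4][S-:9])C(F)(F)F`, which bears C3, N4 and S9, and partner B is `CCN(C)[C:1]#[N:2]`, which bears C1 and N2. C3 carries a carbonyl group with a trifluoromethyl group on it, and C1 carries a nitrogen with an ethyl and a methyl group on it. S9 stands at the end of partner A, bonded only to N4, and N2 stands at the end of partner B, bonded only to C1. The drawn product carries a five-membered ring.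

Do the two new bonds come in one go, and which of them has come further when the molecules reach the saddle point? Which partner hands electrons to the other, and what does it cost to bend each one into shape?

The path has a single stage, and the saddle point has a single imaginary frequency of 326i cm-1. The optimised structure there has 1.92 Å for C3-N2 and 3.18 Å for S9-C1 at the transition state. The new ring has C3-N2 at 1.36 Å at the product end of the path and S9-C1 at 1.78 Å. How far has each new bond come by the transition state? Charges are IAO charges and bond orders are Wiberg bond orders in the IAO basis, at B3LYP-D3(BJ)/def2-SVP. The transition state carries a C3-N2 bond order of 0.38 at the transition state and an S9-C1 bond order of 0.09. C3-N2 stands at 30% of its change in bond order, and S9-C1 stands at 8% of its change in bond order. Along the path S9-C1 lags behind C3-N2. The saddle point is early. And the two triple bonds of the partners? The transition state has a C3-N4 bond order of 2.06 at the transition state and an N2-C1 bond order of 2.49.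

Which way does charge move between the partners? Partner B has given up 0.21 e of charge at the transition state, and partner A has taken up 0.21 e of charge at the transition state. Turning to the orbitals, the gap from the HOMO of partner A to the LUMO of partner B at B3LYP-D3(BJ)/def2-SVP, 8.1 eV, is larger than the gap from the HOMO of partner B to the LUMO of partner A at B3LYP-D3(BJ)/def2-SVP, 2.9 eV.

What does the bending cost? For the energies from here on, the level is ωB97M-V/def2-TZVP//B3LYP-D3(BJ)/def2-SVP in the gas phase and the energies are given in electronic energy with zero-point energy, unless something else is named; a barrier is counted from the complex of the two partners. The electronic distortion energy of partner A at B3LYP-D3(BJ)/def2-SVP in the gas phase, 14.4 kcal/mol, is larger than that of partner B, 1.4 kcal/mol. Against that stands an electronic interaction energy of -16.3 kcal/mol between the two distorted partners at the transition state at B3LYP-D3(BJ)/def2-SVP in the gas phase.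

How high is the climb over the complex? The calculation gives a barrier of 13.4 kcal/mol in electronic energy with zero-point energy above the complex of the two partners at ωB97M-V/def2-TZVP//B3LYP-D3(BJ)/def2-SVP in the gas phase. Where does the step end? The path closes with a reaction energy in electronic energy with zero-point energy between the minima at the two ends of the path at ωB97M-V/def2-TZVP//B3LYP-D3(BJ)/def2-SVP in the gas phase that comes to -59.2 kcal/mol.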